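Which bonds have to be made and broken in `CCO[C:7]1=[CH:9][C:8](=O)[C@H:5]1C#N>>CCO/[C:7]([CH:9]=[C:8]=O)=[CH:5]/C#N`, by atom label, and what stands on each side?

The step drawn here, read from left to right, is an electrocyclic ring opening of a cyclobutenone to a vinylketene.

C8-C5 breaks; every pair of atoms bonded in the product is already bonded in the reactant. The reactant `CCO[C:7]1=[CH:9][C:8](=O)[C@H:5]1C#N` is a four-membered ring with one carbonyl group and one double bond. Its ring runs from C5 through C7, C9 and C8 back to C5. C5 is a stereocentre bearing a hydrogen and the cyano group. C7 bears the ethoxy group and is double-bonded to C9, which bears a hydrogen. C8 is the carbonyl carbon, bonded to its oxygen, to C9 and to C5. The product `CCO/[C:7]([CH:9]=[C:8]=O)=[CH:5]/C#N` is an open chain. C7-C5 rises to a double bond, and C5, with its hydrogen and cyano group, is a stereocentre on the reactant side alone. C9-C7 drops to a single bond. C8-C9 rises to a double bond, and C8 becomes the central carbon of the ketene end, doubly bonded to both C9 and its oxygen. As drawn, the ethoxy and cyano groups stand on opposite sides of the C7-C5 double bond.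

Only the level of the energy changes: the geometries are those of B3LYP-D3(BJ)/def2-SVP; each reaction energy is taken between the minima at the two ends of the path; electronic energies in the gas phase are used throughout. At M06-2X/def2-TZVP this step's reaction energy is -1.1 kcal/mol; at ωB97M-V/def2-TZVP it is 1.1 kcal/mol: the reaction energy shifts by +2.2 kcal/mol; the reaction energy's sign turns between the two levels. Among the 127 steps counted for this class, shifts run from +2.1 kcal/mol to +3.4 kcal/mol in eight cases of ten, with a median of +2.6 kcal/mol; among those counted, this step lies inside that span. As to a further step of the class, the estimate of the reaction energy at ωB97M-V/def2-TZVP is the value at M06-2X/def2-TZVP plus 2.6 kcal/mol; the margin is 0.8 kcal/mol, as far as that span reaches from the median; what the margin covers is the shift's spread among the counted steps, not the error of either level. Worked on this step, -1.1 kcal/mol plus 2.6 kcal/mol makes 1.5 kcal/mol; the calculation at ωB97M-V/def2-TZVP has 1.1 kcal/mol, 0.4 kcal/mol away, inside the margin.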